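Reactant end of the path, nothing changed yet: two separate molecules, every bond as drawn. The whole step with its labels: `[cH:11]1[cH:1][n:9][n:6][cH:8][n:5]1.CC(C)(C)C(=O)[CH:2]=[CH2:4]>>CC(C)(C)C(=O)[C@@H:2]1[C@H:8]2[N:6]=[N:9][C@H:1]([CH:11]=[N:5]2)[CH2:4]1`. The step drawn here, read from left to right, is a Diels-Alder reaction of an azine with an alkene.

Note to self, read the azine carefully: `[cH:11]1[cH:1][n:9][n:6][cH:8][n:5]1`. It is a six-membered ring of three carbons and three nitrogens. Going round it gives C11, C1, N9, N6, C8, N5 and back to C11. N9 and N6 are neighbours, and N5 stands alone between C8 and C11. Each ring carbon carries one hydrogen and no other group. The two reacting ring atoms are C1 and C8, opposite each other across the ring. C1 has one carbon neighbour, C11, and one nitrogen neighbour, N9. C8 has two nitrogen neighbours, N6 and N5.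

The alkene is `CC(C)(C)C(=O)[CH:2]=[CH2:4]`, a ketone with a vinyl group on one side of the carbonyl and a tert-butyl group on the other. Its two reacting atoms are C2 and C4. C4 is a bare methylene end with two hydrogens. C2 carries one hydrogen and the carbonyl carbon. That ketone group is the only substituent on any of the four reacting atoms, and the tert-butyl group stands on the carbonyl carbon, next to C2.

Now the bonds, going from left to right. Two bonds form. C1-C4 is a new bond, joining the methylene end to C1. C8-C2 is a new bond, joining the ketone-bearing carbon to C8. C4-C2 drops to a single bond. In the old ring, N9-N6 rises to a double bond and C11-N5 rises to a double bond. C1-N9, N6-C8, C11-C1 and C8-N5 each drop to a single bond. None of these bonds is lost, and no atom leaves.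

The product is `CC(C)(C)C(=O)[C@@H:2]1[C@H:8]2[N:6]=[N:9][C@H:1]([CH:11]=[N:5]2)[CH2:4]1`, a bicycle with C1 and C8 as bridgeheads. Three two-atom bridges link them: N9 and N6 with their double bond, C11 and N5 with theirs, and C4 and C2 with a single bond. The ketone group stays on C2.

A bond's progress is the share made of its change in Wiberg bond order from end to end of the path; the energies, electronic, in the gas phase, at B3LYP-D3(BJ)/def2-SVP, count from the complex of the two partners. 21.7 kcal/mol up to the saddle point, -6.4 kcal/mol from end to end of the path. At the saddle point C1-C4 measures 2.03 Å (bond order 0.46) and C8-C2 measures 2.24 Å (bond order 0.33). On the mean the two forming bonds have come 42% of their way at the saddle point; the 210 steps of its class computed alike show a median of 42%, eight of ten between 39% and 44%: this step lies inside that span. Of these steps the half with a reaction energy of -7.0 kcal/mol or under has its saddle points at a median of 41%, the other half at 43%: in this class the bonds have come less far at the saddle points of the more downhill steps; this step is of the less downhill half. Three classes, computed alike and ordered by their median reaction energies, each with that median and, behind it, the median of how far the bonds have come at its saddle points: 166 steps of the kind a 1,3-dipolar cycloaddition of a nitrile ylide to an alkene: -61.9 kcal/mol, 23%; 299 steps of the kind a 1,3-dipolar cycloaddition of a sulfine (a thiocarbonyl oxide) to an alkene: -30.6 kcal/mol, 37%; this step's own class, 210 steps: -7.0 kcal/mol, 42%. Within 3 points of the median of this step's class: there lie eight of ten or more of its steps, and so much a next step of the class has to allow for; less far the more downhill that next step is. For steps of this kind the more reliable ωB97M-V/def2-TZVP puts the reaction energy about 6 kcal/mol lower than B3LYP-D3(BJ)/def2-SVP does, which would make it about -12 kcal/mol for this step. At ωB97M-V/def2-TZVP the median reaction energy for this step's class would be about -13 kcal/mol in place of -7.0 kcal/mol. At ωB97M-V/def2-TZVP the median reaction energy for the 1,3-dipolar cycloaddition of a nitrile ylide to an alkene would be about -70 kcal/mol in place of -61.9 kcal/mol. At ωB97M-V/def2-TZVP the median reaction energy for the 1,3-dipolar cycloaddition of a sulfine to an alkene would be about -27 kcal/mol in place of -30.6 kcal/mol.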